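Let us start with the reaction as drawn: `CS[c:9]1[cH:4][cH:12][c:13]([O:10][CH2:8][CH:7]=[CH2:2])[cH:3][cH:1]1>>CS[C:9]1=[CH:4][C@H:12]([CH2:2][CH:7]=[CH2:8])[C:13](=[O:10])[CH:3]=[CH:1]1`. Take the left side. On C13 of the benzene ring sits the oxygen O10, and O10 carries an allyl chain: C8 is the methylene bound to the oxygen, C7 is the middle carbon, and C2 is the methylene end of the double bond. Next to C13 you find two ring carbons, C12 and C3, each with one hydrogen. Across the ring from C13 stands C9, which carries the methylthio group.

Now the right side. What has happened to the chain? You find C2 bound to C12, and O10 no longer bound to the chain at all. So C12-C2 forms and O10-C8 breaks. The chain has also turned end for end: C8, once bound to the oxygen, is now the methylene end of the double bond. C7-C2 drops to a single bond, and C8-C7 rises to a double bond.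

And the ring? C13-O10 rises to a double bond, and C12-C13 drops to a single bond. C12 keeps its hydrogen and now holds four single bonds, so C12-C4 drops to a single bond. C4-C9 rises to a double bond, and so does C1-C3. C3, the other neighbour of C13, takes on no new group. What you get is a six-membered ring with a carbonyl group at C13 and two ring double bonds, and the methylthio group now stands on one of them.

How are the reacting atoms connected on the way? Walk from C12 through C13, O10, C8, C7 and C2 and back to C12: at the saddle point these six atoms form a ring in the shape of a chair. C12-C4, C4-C9 and C1-C3 lie outside that ring. What does it cost you to reach this saddle point?

Energies are electronic, at B3LYP-D3(BJ)/def2-SVP; the barrier is counted from the minimum at the reactant end of the path; each number in a solvent rests on single points at the gas-phase geometries and is set against the gas phase; 0.5 kcal/mol or less counts as about the same. The calculation gives a barrier of 32.6 kcal/mol in the gas phase. In acetonitrile the conductor-like model lowers the barrier by 1.5 kcal/mol and SMD lowers it by 1.0 kcal/mol. In toluene the conductor-like model lowers the barrier by 0.8 kcal/mol and SMD lowers it by 0.5 kcal/mol: the second counts as about the same as in the gas phase. In the conductor-like model the barrier comes out 0.7 kcal/mol lower in acetonitrile than in toluene. Charges are IAO charges. The labelled atoms are the ring carbons C1, C3, C4, C9, C12 and C13, the oxygen O10 and the chain carbons C2, C7 and C8, and at them C12-C2 forms, O10-C8 breaks, C13-O10, C8-C7, C4-C9 and C1-C3 rise to double bonds, and C12-C13, C7-C2 and C12-C4 drop to single bonds. The labelled atoms bear 0.24 e more charge, whatever its sign, at the transition state than at the reactant end of the path. In every 100 steps computed alike whose labelled atoms bear over 0.10 e more charge, signs aside, at the transition state, acetonitrile in the conductor-like model lowers the barrier in 64, raises it in 15 and leaves it about the same in 21: this step belongs to the 64 with the lower barrier; in SMD acetonitrile lowers this step's barrier.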